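I start with what is drawn. One partner is `C#CC`, labelled `C[C:8]#[CH:6]`. C6 is the terminal carbon of the triple bond and carries a hydrogen. C8 is the inner carbon and carries the methyl group. The other partner is `N=C=O`, labelled `N=[C:9]=[O:4]`. C9 sits between a nitrogen and O4, doubly bonded to each. The product is `[H]/N=[C:9]1/[O:4][C:8](C)=[CH:6]1`, a ring of four atoms as drawn: C9, O4, C8 and C6, with the nitrogen left outside the ring on C9.

Now the bonds. C6-C9 forms. C8-O4 forms. C9-O4 drops to a single bond. C8-C6 drops to a double bond. Nothing breaks outright.

What would one expect from the structures alone? The forecaster reasoned that C9 should take the attack, since it stands between nitrogen and oxygen. It reasoned that the alkyne would attack through C6, because the methyl group on C8 should steady the positive character growing there. The forecaster pictured O4 swinging onto C8 afterwards with extra negative charge. So C6-C9 was expected to change before C8-O4, and the path was expected to show two stages over a single transition state. The forecaster thought the climb would be costly because a small ring must close and the alkyne should be a weak nucleophile. The forecaster judged that the transition state should lie midway.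

I fix my conventions. For the energies, barriers are counted from the complex of the two partners; unless something else is named they are given in electronic energy, in the gas phase, at B3LYP-D3(BJ)/def2-SVP. For the bonds, by bond order is meant the Wiberg bond order in the IAO basis.

I walk the path from the reactant end. I look at the two gaps that must close, between C6 and C9 and between C8 and O4. At the start of the stretch, 4% into the stretch of the path in which the bonds change, the electronic energy at B3LYP-D3(BJ)/def2-SVP in the gas phase stands at 28.2 kcal/mol above the complex of the two partners; C6-C9 is 2.17 Å long (bond order 0.11), C8-O4 is 2.40 Å long (0.02).

Next I ask how high the top is. The calculation gives a barrier in electronic energy above the complex of the two partners at B3LYP-D3(BJ)/def2-SVP in the gas phase that comes to 54.4 kcal/mol. The second level, on the same geometry, has a barrier in electronic energy above the complex of the two partners at ωB97M-V/def2-TZVP//B3LYP-D3(BJ)/def2-SVP in the gas phase that comes to 56.6 kcal/mol. On the height, the blind forecast of 36.0 kcal/mol for the barrier in electronic energy above the complex of the two partners at B3LYP-D3(BJ)/def2-SVP in the gas phase came out 18.4 kcal/mol too low.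

Where does the top lie? In the calculation, the transition state lies at 41% of the stretch of the path in which the bonds change. The blind forecast that the transition state would be central does not hold: judged by how far the bond changes have come, the transition state is early.

I go on past the top toward the product end. The thing to watch is again the same pair of contacts. There, 75% into the stretch of the path in which the bonds change, the electronic energy at B3LYP-D3(BJ)/def2-SVP in the gas phase stands at 28.7 kcal/mol above the complex of the two partners; C6-C9 is 1.51 Å long (bond order 0.96), C8-O4 is 1.80 Å long (0.74).

What about the sequence of the two new bonds? I note that C6-C9 is half changed at 38% of the stretch of the path in which the bonds change, and that C8-O4 is half changed at 56% of that stretch. Turning to the sequence: the blind forecast that C6-C9 would change before C8-O4 along the path has the numbers leaning in its favour: they put C6-C9 ahead, though not by enough on every measure for a firm call.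

One question is left, the form of the path as a whole. As to that, the forecast that the path would run in two stages does not hold: the path runs in one stage.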